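The forecaster could see two drawn structures and the list of bonds that change. The reactant is `[H]/N=c1\occ[n:4][cH:8]1`, a six-membered ring holding one oxygen and one nitrogen, with an imine nitrogen outside the ring. The product is `[NH-]C1=[C+:8][NH:4]C=CO1`. Between the two drawings, H8 leaves the ring carbon C8 and arrives on the neighbouring ring nitrogen N4: C8-H8 breaks and N4-H8 forms. The product drawing puts a positive formal charge on C8 and a negative one on the nitrogen outside the ring. What the forecaster could not see was any energy, any distance or any other number of the calculation.

How should a hydrogen travel between two atoms that are themselves bonded? The forecaster pictured a tight triangle of three centres, in which both partial bonds would be stretched and poorly overlapped. It reasoned that a shift of this kind should be costly even when nothing is lost in energy between the two ends.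

What would the product add to that cost? The forecaster judged the product, with its two-coordinate carbon, to be much less stable than the reactant. It reasoned that the transition state would take on product character, so that the barrier should go up further. Donation from the ring oxygen and the outer nitrogen was expected to give some relief, though to the forecaster not enough to change the scale of the barrier.

Where on the path would the saddle point lie? The forecaster argued from the costly product that the transition state should come late. It expected the carbon-hydrogen bond to be considerably stretched there, and it expected the nitrogen-hydrogen bond to be still stretched but closer to its final value.

Now the calculation, beginning with the shape of the path and the geometry. On the question of intermediates, the path runs in one stage. The saddle point carries a single imaginary frequency of 1977i cm-1.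

The breaking bond is taken up next. The optimised structures have C8-H8 at 1.10 Å at the reactant end of the path, and at the saddle point the same bond appears as C8-H8 at 1.33 Å at the transition state. For this distance, the forecast of 1.40 Å for C8-H8 is 0.07 Å longer than the calculated value and counts as a hit.

Then the forming bond. The saddle point shows N4-H8 at 1.20 Å, and the path ends with N4-H8 at 1.02 Å at the product end of the path. The blind forecast of 1.30 Å for N4-H8 at the transition state is 0.10 Å longer than the calculated value and counts as a hit.

What does the hydrogen carry while it is in transit? A convention is needed here: charges are IAO charges and bond orders are Wiberg bond orders in the IAO basis, at B3LYP-D3(BJ)/def2-SVP. The migrating atom goes from a charge of 0.16 e on H8 at the reactant end of the path to a charge of 0.35 e on H8 at the transition state. The carbon that it leaves goes from a charge of -0.01 e on C8 at the reactant end of the path to a charge of -0.18 e on C8 at the transition state. The nitrogen that receives it goes from a charge of -0.23 e on N4 at the reactant end of the path to a charge of -0.26 e on N4 at the transition state.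

How high is the saddle point? For the energies, barriers are counted from the minimum at the reactant end of the path; unless something else is named they are given in electronic energy, in the gas phase, at ωB97M-V/def2-TZVP//B3LYP-D3(BJ)/def2-SVP. The two ends of the path are separated by a reaction energy of 39.5 kcal/mol in electronic energy between the minima at the two ends of the path at ωB97M-V/def2-TZVP//B3LYP-D3(BJ)/def2-SVP in the gas phase. The climb itself comes out as a barrier of 86.8 kcal/mol in electronic energy above the minimum at the reactant end of the path at ωB97M-V/def2-TZVP//B3LYP-D3(BJ)/def2-SVP in the gas phase. Set against this number, the blind forecast of 72.0 kcal/mol for the barrier in electronic energy above the minimum at the reactant end of the path at ωB97M-V/def2-TZVP//B3LYP-D3(BJ)/def2-SVP in the gas phase lies 14.8 kcal/mol under the calculated value.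

How far have the two bonds come at that point? The computed structure has an N4-H8 bond order of 0.45 at the transition state and a C8-H8 bond order of 0.40. In terms of progress, N4-H8 stands at 50% of its change in bond order, and C8-H8 stands at 58% of its change in bond order. Over the pair, the two forming and breaking bonds have made 54% of their change in bond order on average. As to the place of the saddle point on the path, the blind forecast that the transition state would be late does not hold: the transition state is central.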